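As drawn, the reaction `O=[CH:6][O:8][CH:1]1C[NH:2]1>>O=[CH:6][NH:2]C[CH:1]=[O:8]` starts from a formate ester of a three-membered nitrogen ring: C1 carries the ester oxygen O8 and one hydrogen and is bonded to the ring nitrogen N2, which carries a hydrogen of its own, while C6 is a formyl carbon with one hydrogen and a doubly bonded oxygen. What changes in this step is this: a carbon-nitrogen bond forms, a carbon-nitrogen bond breaks, a carbon-oxygen bond breaks and a carbon-oxygen single bond becomes a double bond; the class of this step holds steps that start from one molecule, taken from two public data sets and computed anew, that share one pattern of such changes with it. In the steps of one class the same bonds change and the same ones share an atom; the members have at most 10 non-hydrogen atoms. The ring of the reactant consists of C1, N2 and an unlabelled methylene carbon. Among the reacting atoms, O8 stands between C1 and C6, and N2 is bonded to C1 but not to C6; the chain N2, C1, O8, C6 puts two atoms between the nitrogen and the formyl carbon. The new bond is N2-C6, which forms between the ring nitrogen and the formyl carbon. C6-O8 breaks, which detaches the formyl carbon from the ester oxygen. C1-N2 breaks, which opens the ring. C1-O8 rises to a double bond. At the saddle point the reacting atoms C1, N2, C6 and O8 form a ring of four atoms. The product is an open chain in which N2 bears the formyl group as an amide and C1 is an aldehyde carbon with O8 as its carbonyl oxygen. On geometries from B3LYP-D3(BJ)/def2-SVP throughout: electronic energies in the gas phase, with barriers from the minimum at the reactant end of the path. This step's barrier is 39.5 kcal/mol at M06-2X/def2-TZVP and 37.5 kcal/mol at ωB97M-V/def2-TZVP: it moves by -2.0 kcal/mol. For that change the class's median is -2.5 kcal/mol over 128 steps computed alike; eight of ten lie between -3.8 kcal/mol and -1.5 kcal/mol; this step lies inside that span. The barrier at ωB97M-V/def2-TZVP of a next step computed alike is estimated by its barrier at M06-2X/def2-TZVP with the class's median added, give or take 1.3 kcal/mol: of the steps counted, eight of ten or more bear that out. If nothing is added, this step's barrier at M06-2X/def2-TZVP is 2.0 kcal/mol off the one at ωB97M-V/def2-TZVP; the sum with the median, 37.0 kcal/mol, is 0.5 kcal/mol off, within the allowance. This step belongs to the 128 steps counted.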